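Which groups sit on the reacting atoms and next to them? The step is drawn as `C[C@H:8]1[CH:2]=[C:5](C2OCCO2)[CH2:1][S:7]1(=O)=O>>C/[CH:8]=[CH:2]/[C:5](C1OCCO1)=[CH2:1].O=[S:7]=O`. C8 carries a methyl group and one hydrogen, and it is a stereocentre. C1 is a methylene group. S7 is bonded to both of these carbons and carries two oxo oxygens. C5, the neighbour of C1, carries a cyclic acetal group through that group's carbon between its two oxygens. As drawn, from left to right, this step is a cheletropic loss of sulfur dioxide from a 3-sulfolene to a diene.

What is the molecule on the left? It holds two rings, both five-membered, joined by a single bond. One ring has two oxygens and three carbons. The other runs from S7 through C8, C2, C5 and C1 back to S7, with a double bond between C2 and C5.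

What stands on the right? There are two molecules. One is sulfur dioxide, made of S7 and its two oxygens. The other is an open-chain diene, running from the methyl group through C8, C2 and C5 to C1, with the acetal group still on C5.

Which bonds change? C8-S7 breaks and C1-S7 breaks, and no pair of atoms that stood apart becomes bonded. C8-C2 rises to a double bond, drawn trans. C5-C1 rises to a double bond, a terminal methylene end. C2-C5 drops to a single bond.

All energies are electronic energies in the gas phase; both levels are run on one set of geometries, from B3LYP-D3(BJ)/def2-SVP; reaction energies are differences between the separate, relaxed molecules of the two sides. From B3LYP/def2-SVP to B3LYP-D3(BJ)/def2-SVP this step's reaction energy goes from 1.8 kcal/mol to 10.5 kcal/mol; that is a shift of +8.7 kcal/mol. Within the class, over 493 counted steps, the same change of level shifts the reaction energy by +7.6 kcal/mol in the median, by +6.3 kcal/mol to +10.1 kcal/mol in eight of ten; this step is among those counted and lies inside that span. For a further step of this class, the estimate of the reaction energy at B3LYP-D3(BJ)/def2-SVP is the value at B3LYP/def2-SVP plus 7.6 kcal/mol, allowing 2.5 kcal/mol, as far as that span reaches from the median; such a margin covers the move from one level to the other and says nothing of the error left at the second. On this step: 1.8 kcal/mol plus 7.6 kcal/mol gives 9.4 kcal/mol; the value computed at B3LYP-D3(BJ)/def2-SVP is 10.5 kcal/mol, a gap of 1.1 kcal/mol, inside the margin. With the geometries unchanged, a better level, ωB97M-V/def2-TZVP, gives this step a reaction energy of +18.8 kcal/mol.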